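How far has the one new bond of this step come by the time the molecule reaches its transition state? Start with what you can read off the drawing: `Cc1ccc([N+:5]([CH-:8][CH:1]=[CH2:3])=[CH2:4])cc1>>Cc1ccc([N:5]2[CH:8]=[CH:1][CH2:3][CH2:4]2)cc1`.

As drawn, from left to right, this step is a 1,5-electrocyclisation of a C-vinyl azomethine ylide.

Look at the left side. N5 carries the para-methylphenyl ring, a double bond to the methylene end C4, and a single bond to C8. C8 bears the formal negative charge, N5 bears the formal positive charge, and C8 is joined to the vinyl group C1-C3. What has to change? One bond forms, C4-C3, and it joins the two ends of the chain. The product has a five-membered ring with the nitrogen in it and no formal charges. In the drawing, N5-C4 drops to a single bond, C1-C3 drops to a single bond, and C8-C1 rises to a double bond. The aryl ring stays on N5 throughout.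

So what does the structure at the saddle point look like? Take the new bond: the optimised structure has C4-C3 measuring 2.48 Å at the transition state, and the ring closes with C4-C3 measuring 1.55 Å at the product end of the path. How do you turn that into progress? You use bond orders, and here charges are IAO charges and bond orders are Wiberg bond orders in the IAO basis, at B3LYP-D3(BJ)/def2-SVP. C4-C3 has covered 31% of the way to its product bond order at the transition state, with a bond order of 0.44 for C4-C3. And the three bonds around it? You find a bond order of 1.26 for N5-C4, a bond order of 1.46 for C1-C3 and a bond order of 1.50 for C8-C1. Where does that place the saddle point? The saddle point is early, and along the path the bonds change in one stage.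

What do the two joining ends carry? The calculation starts with C4 with a charge of -0.33 e at the reactant end of the path, beside C3 with a charge of -0.36 e. The next pair is C4 with a charge of -0.28 e at the transition state and C3 with a charge of -0.33 e.

Now for the energies, and here the level is ωB97M-V/def2-TZVP//B3LYP-D3(BJ)/def2-SVP in the gas phase and the energies are given in free energy (harmonic, 1 M), unless something else is named; a barrier is counted from the minimum at the reactant end of the path. How high is the climb? The calculation gives a barrier of 7.8 kcal/mol in free energy (harmonic, 1 M) above the minimum at the reactant end of the path at ωB97M-V/def2-TZVP//B3LYP-D3(BJ)/def2-SVP in the gas phase. And where does the step end? It ends with a -45.0 kcal/mol reaction energy in free energy (harmonic, 1 M) between the minima at the two ends of the path at ωB97M-V/def2-TZVP//B3LYP-D3(BJ)/def2-SVP in the gas phase.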